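`NC(C1[O:6][CH:1]1[CH3:8])[CH:9]=[O:3]>>NC1C([CH:1]=[CH2:8])[O:6][CH:9]1[OH:3]`

Which atom of the epoxide ring carries the added negative charge once the saddle point is reached?

The starting molecule is an epoxide whose ring holds O6, C1 and one further carbon. C1 carries the methyl group C8, and H8 is one of the hydrogens of that methyl group. The other ring carbon is joined to a carbon with an amino group, and that carbon bears the aldehyde C9 with its oxygen O3. In the step, C9-O6 forms and O3-H8 forms, while C8-H8 breaks and C1-O6 breaks. The product is a four-membered ring ether with a hydroxyl group on C9 and a vinyl group made of C1 and C8. The reacting atoms form a ring of six atoms at the transition state.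

In e, and in the order reactant end of the path, transition state, product end, the named atoms bear these IAO charges, at B3LYP-D3(BJ)/def2-SVP: C9 0.29, 0.29, 0.29; O3 -0.37, -0.41, -0.50; H8 0.15, 0.27, 0.34; C8 -0.41, -0.46, -0.29; C1 0.08, 0.05, -0.13; O6 -0.41, -0.54, -0.44.

A drawing assigns no partial charge to any atom, and the sceptic takes the computed values as the only evidence. O6 is the ring oxygen, bonded to C1 in the epoxide and to C9 in the product; among the named atoms O6 has become more negative by 0.13 e on the way to the transition state, more than any other. H8 is the methyl hydrogen that ends on the aldehyde oxygen O3, and among the named atoms H8 has become more positive by 0.12 e on the way to the transition state, more than any other.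

The Wiberg bond orders (IAO basis, at B3LYP-D3(BJ)/def2-SVP) of the bonds that change, each at the reactant end of the path, at the transition state and at the product end: C9-O6 0.01, 0.38, 0.92; O3-H8 0.01, 0.35, 0.85; C8-H8 0.94, 0.48, 0.00; C1-O6 0.92, 0.37, 0.02; C9-O3 1.94, 1.55, 1.03; C1-C8 1.03, 1.38, 1.97.

H8 is the shared end of the bonds C8-H8 and O3-H8. O6 is an end of neither of these; it lies at the other side of the ring of reacting atoms, next to C1 and C9. The motion of the atoms at the saddle point is settled by the vibrational analysis: the transition state has a single imaginary frequency of 1362i cm-1; of the stretching of the four forming and breaking bonds in that mode O3-H8 and C8-H8 make up the largest shares, 51% and 48%.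

What remains to be checked for the opening of the epoxide at C1 is the cost, and the calculation gives a barrier of 59.4 kcal/mol in electronic energy above the minimum at the reactant end of the path at ωB97M-V/def2-TZVP//B3LYP-D3(BJ)/def2-SVP in the gas phase.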